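`C[N+:4](C)([O-:1])[CH2:8][C:5]#[C:2]c1ccc(F)cc1`

C2-O1 has to be made and C8-N4 has to be broken in `C[N+:4](C)([O-:1])[CH2:8][C:5]#[C:2]c1ccc(F)cc1>>C[N:4](C)[O:1][C:2](c1ccc(F)cc1)=[C:5]=[CH2:8]`.

The step drawn here, read from left to right, is a [2,3] shift of propargylamine N-oxides to O-allenyl hydroxylamines.

What is the molecule on the left? It is a tertiary amine oxide, with a formal positive charge on N4 and a formal negative charge on O1. Besides O1 and C8, N4 carries two methyl groups. The methylene carbon C8 joins N4 to the alkyne, which runs from C5, the carbon bonded to C8, to C2. At its far end, C2 carries the fluorophenyl ring.

What is the molecule on the right? It is a hydroxylamine in which O1 is the link between N4 and C2. The atoms C2, C5 and C8 make up an allene that ends in a methylene group at C8. Neither N4 nor O1 bears a formal charge on this side.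

Which bonds differ between the two sides? C2-O1 is the new bond, and C8-N4 is lost. C5-C8 rises to a double bond. C2-C5 drops to a double bond. The three-carbon chain is held through C8 by nitrogen on the left and through C2 by oxygen on the right, so its point of attachment lies at the opposite end of the chain.

Energies, geometries and harmonic frequencies alike come from B3LYP-D3(BJ)/def2-SVP, gas phase; both reaction energies are taken between the reactant and the product, each at its lowest located minimum, the reactant side's energy being taken off the product side's; throughout this class one molecule becomes another; each species counts as an ideal gas at 1 atm, 298.15 K; what is called the entropy term is minus the temperature times the change of entropy: plus where entropy is lost, minus where it is gained. A correction of -2.1 kcal/mol leads from this step's reaction energy of -19.2 kcal/mol in electronic energy to -21.3 kcal/mol in free energy. The number of molecules stays the same, so translation and nearly all rotation carry over: the entropy term alone comes to -1.0 kcal/mol; the remaining -1.1 kcal/mol of the correction comes from zero-point energy and thermal enthalpy. Taking every class together, over 17,607 computed steps in which one molecule becomes another, none larger than 26 non-hydrogen atoms, +0.1 kcal/mol is the median correction, and from -1.6 kcal/mol to +3.1 kcal/mol lie four in five; for any such step of a class not counted here the rule by the count of molecules lets the electronic reaction energy stand as the estimate; margin 3.0 kcal/mol. Within the class, over 36 counted steps, the correction has its median at -1.8 kcal/mol; -2.7 kcal/mol to -1.6 kcal/mol holds four of five; the step told here stands inside that range. The reaction energy in free energy of a further step of this class is estimated as its electronic reaction energy less 1.8 kcal/mol, the margin being 0.9 kcal/mol, that range's farthest reach from its median, which covers at least four in five of the counted steps; the two margins come from how far the corrections scatter; the error of the level itself is in neither. On this step the rule by the count of molecules adds nothing: -19.2 kcal/mol against -21.3 kcal/mol computed, 2.1 kcal/mol apart, inside the count's margin of 3.0 kcal/mol. By the class's rule the estimate is -19.2 kcal/mol less 1.8 kcal/mol, or -21.0 kcal/mol: a gap of 0.3 kcal/mol to the computed -21.3 kcal/mol, inside that rule's margin of 0.9 kcal/mol; of the two the class's rule lands nearer. For steps of this kind the more reliable ωB97M-V/def2-TZVP puts the electronic reaction energy about 6 kcal/mol higher than B3LYP-D3(BJ)/def2-SVP does, which would make it about -13 kcal/mol for this step.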